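`C[CH:9](C)[O:8][NH:1]C(N)=O`

Two methyl groups and a hydrogen sit on C9, and a carbamoyl group and a hydrogen sit on N1, in the step as drawn: `C[CH:9](C)[O:8][NH:1]C(N)=O>>C[CH:9](C)[N@H+:1](C(N)=O)[O-:8]`. The steps of one class all share one pattern of changing bonds between the same elements; in this step a carbon-nitrogen bond forms and a carbon-oxygen bond breaks; the members are steps that start from one molecule, taken from two public data sets and computed anew. The class takes in which changing bonds share an atom and leaves out all else in a structure; in size the members go up to 10 non-hydrogen atoms.

What links the reacting atoms in the reactant? O8 stands between C9 and N1 and bears nothing else. C9 with its methyl groups makes up an isopropyl group, attached through O8 to N1. The carbonyl carbon of the carbamoyl group also bears an amino group. The reactant is drawn with no formal charges.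

Which bonds change? C9-O8 breaks and C9-N1 forms. The two changing bonds share C9, which has O8 as its partner in the reactant and N1 as its partner in the product. The two atoms that C9 exchanges, O8 and N1, are bonded to each other in the reactant.

What does each reacting atom bear in the product? N1 now has four neighbours, namely C9, O8, the carbonyl carbon and its hydrogen, and carries a formal positive charge. It is drawn as a stereocentre. O8 has N1 as its sole neighbour and carries a formal negative charge.

The two barriers are taken from the minimum at the reactant end of the path; one level serves throughout, B3LYP-D3(BJ)/def2-SVP in the gas phase, for geometries and harmonic frequencies too; in this class one molecule passes through the saddle point. Vibrations keep half a quantum each even at absolute zero: the zero-point energy; its change on the way to the saddle point goes into the barrier. This step has an electronic barrier of 73.5 kcal/mol; with zero-point energy it stands at 71.3 kcal/mol: a correction of -2.2 kcal/mol. Over 111 counted steps of the class: a median correction of -1.9 kcal/mol, -2.2 kcal/mol to -1.4 kcal/mol for four in five; this step's correction lies at the lower end of that range. On a further step of the class take 1.9 kcal/mol off the electronic barrier and keep a margin of 0.5 kcal/mol: that held in at least four of five counted steps. 73.5 kcal/mol less 1.9 kcal/mol leaves 71.6 kcal/mol; computed: 71.3 kcal/mol; the gap, 0.3 kcal/mol, lies inside the margin.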